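Begin at the reactant end of the path, before any bond has started to change. A single molecule stands there, and the whole step is drawn from it: `C[BH-:3](C)[O+:8]=[C:5](C)CC1CCC1>>C[B:3](C)[O:8][C@H:5](C)CC1CCC1`. The step drawn here, read from left to right, is a hydride shift from boron to carbon in the Lewis adduct of a borane and a carbonyl compound.

What is bonded to what at this end? B3 carries two methyl groups, the hydrogen H3 and the oxygen O8, four neighbours in all, and it bears a formal negative charge. O8 stands between B3 and C5, bears a formal positive charge and is joined to C5 by a double bond. C5 carries a methyl group and a methylene group, and no hydrogen is drawn on it. The two formal charges sit on neighbouring atoms, and the molecule as a whole is neutral.

Which groups sit beside the reacting atoms? On the boron side there are the two methyl groups. On the carbon side there are one methyl group and the methylene group. That methylene group is joined to a ring of four carbon atoms, and the ring carries no further substituent as drawn. None of these groups has a bond on the list of changes: each stands in the same place at both ends of the step.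

Which bonds change? The atoms B3, O8 and C5 form a chain, and B3 and C5 have no bond to each other at either end. H3 passes from one end of this chain to the other. H3-C5 forms. B3-H3 breaks. C5-O8 drops to a single bond. B3-O8 is drawn as a single bond on both sides.

What stands at the product end? The structure is `C[B:3](C)[O:8][C@H:5](C)CC1CCC1`, and it bears no formal charge. B3 now has three neighbours: its two methyl groups and O8. O8 still has two neighbours, B3 and C5. C5 now has four neighbours: the former H3, O8, the methyl group and the methylene group. These four are all different, so C5 is a stereocentre, and it is drawn with one definite configuration.

With both ends in view, one question remains: where between them does the saddle point lie, and where does that place put this step among its like?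

At B3LYP-D3(BJ)/def2-SVP in the gas phase: electronic energies, counted from the minimum at the reactant end of the path; a bond's progress is the share made of its change in Wiberg bond order between the path's two ends. The step has a barrier of 12.1 kcal/mol and a reaction energy of -40.1 kcal/mol. At the saddle point H3-C5 measures 1.97 Å (bond order 0.09) and B3-H3 measures 1.26 Å (bond order 0.81).

On the mean the two forming and breaking bonds have come 12% of their way at the saddle point; the 180 steps of its class computed alike show a median of 11%, eight of ten between 4% and 14%: this step lies inside that span. Halved at the median of their reaction energies, -37.6 kcal/mol, these steps show a median of 12% at the saddle points of the more downhill half and of 9% in the other half: 3 points apart, the more downhill half the further along, but step by step the tie is weak (a correlation of -0.23 between reaction energy and progress; short of -0.50): in this class the two halves do not part clearly; this step is of the more downhill half. Three classes computed alike, in the order of their median reaction energies, each with that median and with the median of how far the bonds have come at its saddle points: this step's class, 180 steps: -37.6 kcal/mol, 11%; a 1,3-dipolar cycloaddition of a nitrone to a thiocarbonyl group, 32 steps: -15.2 kcal/mol, 34%; a four-centre beta-elimination of a 2-substituted ethylsilane, 81 steps: -6.6 kcal/mol, 54%. Eight of ten or more of the steps of this step's class keep within 7 points of its median; allow for as much on a next step of the class.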